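Which bonds have to be made and broken among the named atoms of `C/N=C1\OC[O:3][CH2:5]1>>C/N=C1\OC[O+:3]=[C-:5]1.[H][H]`? What changes in this step is this: a hydrogen-hydrogen bond forms, two carbon-hydrogen bonds break and a carbon-oxygen single bond becomes a double bond; the class of this step holds steps that start from one molecule, taken from two public data sets and computed anew, that share one pattern of such changes with it. Of a structure only the changing bonds, and which of them have an atom in common, decide on membership; 8 non-hydrogen atoms is the largest member's size.

What is the reactant? The molecule `C/N=C1/[CH2:5][O:3]CO1` is a single five-membered ring of three carbon atoms and two oxygen atoms. One ring carbon bears a double bond to a nitrogen outside the ring, and a methyl group sits on this nitrogen. That carbon is bonded to C5 on one side and to the unlabelled ring oxygen on the other. The unlabelled oxygen is joined through a ring methylene carbon to O3, and O3 is bonded to C5.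

What sits at the reacting atoms? C5 is a methylene carbon with four single bonds, and H5a and H5b are its two hydrogens. O3 has two single bonds and bears no formal charge.

How do the named atoms part and join? C5-H5a and C5-H5b break, and the new bond H5a-H5b makes a separate molecule, `[H][H]`. At the saddle point three of the four named atoms form a ring, and the fourth lies outside it.

What is new in the product? In `C/N=C1/[C-:5]=[O+:3]CO1` C5 bears no hydrogen, and C5-O3 rises to a double bond. As drawn, O3 carries a formal positive charge and C5 a formal negative charge.

B3LYP-D3(BJ)/def2-SVP, gas phase, for energies, geometries and harmonic frequencies alike; in this class one molecule passes through the saddle point, and both barriers count from the minimum at the reactant end of the path. Vibrations keep half a quantum each even at absolute zero: the zero-point energy; its change on the way to the saddle point goes into the barrier. This step's barrier is 86.7 kcal/mol in electronic energy and 80.1 kcal/mol with zero-point energy: a correction of -6.6 kcal/mol. 64 steps of the class are counted: their median correction is -6.6 kcal/mol, and four of five run from -7.0 kcal/mol to -6.3 kcal/mol; this step's correction lies inside that range. With 6.6 kcal/mol taken off, the electronic barrier met the barrier with zero-point energy within 0.4 kcal/mol in at least four of five counted steps; the same serves for a further step of the class. 86.7 kcal/mol less 6.6 kcal/mol leaves 80.1 kcal/mol; computed: 80.1 kcal/mol; the gap, 0.0 kcal/mol, lies inside the margin.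

How often such an estimate holds was counted on some computed cases of the class; for further cases it may hold less often.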